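How high is the climb to the one new bond of this step?

The step as drawn, with the substrate beside the acrylonitrile on the left: `O=S(=O)(N1C[C@@H](Oc2c1cc(-c1cc(ccc1F)F)cc2)CC[CH:3]O)c1cc(ccc1)C(F)(F)F.[CH:9](=[CH2:1])C#N>>c1c(ccc2O[C@@H](CC[C@@H:3](O)[CH2:1][CH:9]C#N)CN(c12)S(=O)(c1cc(C(F)(F)F)ccc1)=O)-c1cc(ccc1F)F`

The change drawn is an addition of a carbon radical to an alkene bearing an acceptor group.

Which bonds change? One bond forms, C3-C1, and none breaks as drawn. C1-C9 falls to a single bond.

What sits on the reacting atoms? C3 is the radical carbon of the substrate. It bears a hydroxyl group and one hydrogen, and two methylene groups join it to the ring carbon beside the ring oxygen. C1 is the methylene end of the acrylonitrile, and C9 bears the cyano group. In the product, C9 is the radical carbon. The sulfonyl nitrogen, the trifluoromethyl group and the difluorophenyl ring stand several bonds from C3.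

How far apart are the two joining carbons at the saddle point? The computation finds C3-C1 at 2.30 Å at the saddle. Set beside it is C3-C1 at 1.53 Å at the path's end.

What of the alkene bond? The three structures give C1-C9 of length 1.33 Å at the reactant end of the path, C1-C9 at 1.36 Å at the transition state and C1-C9 at 1.49 Å at the product end of the path.

How high, then, is the climb? One convention covers every energy here: the zero is the partners' complex, with gas-phase electronic energy. The neural network potential OrbMol v2 provided both geometries and energies. The step has a 5.1 kcal/mol barrier. The start is one located arrangement of the partners, in one conformer, which need not be the lowest.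

Where does the step finish? The two sides differ by a -26.8 kcal/mol reaction energy, from the first minimum to the last. The potential mimics ωB97M-V with def2-TZVPD.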